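How high is the barrier of `C[C:4](C)=[S+:7][O-:2].N#Cc1cccc([C:6]#[CH:1])c1>>C[C:4]1(C)[S:7][O:2][CH:1]=[C:6]1c1cccc(C#N)c1`, and what does its transition state look like?

The forecaster pictured C4, S7 and O2 as one three-atom unit adding across the triple bond of the aryl alkyne. The step drawn here, read from left to right, is a 1,3-dipolar cycloaddition of a sulfine (a thiocarbonyl oxide) to an alkyne. Partner A is `C[C:4](C)=[S+:7][O-:2]`, which bears O2, C4 and S7, and partner B is `[CH:1]#[C:6]c1cccc(C#N)c1`, which bears C1 and C6.

Read the drawing with me. C4 carries two methyl groups and is joined to S7, and S7 is joined to O2. S7 bears the formal positive charge and O2 the formal negative charge. C6 carries the aryl ring with its cyano group in the meta position, and C1 is the terminal carbon with its hydrogen. In the product, C4-C6 and O2-C1 are new bonds, and a ring of five atoms closes through C4, S7, O2, C1 and C6. C6-C1, a triple bond on the left, is drawn as a double bond in that ring, and C4-S7, a double bond on the left, is drawn as a single bond.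

Now follow the forecast, which comes from the structures alone, with no number of the calculation behind it. The forecaster reasoned that C4-C6 would join two substituted centres. It expected that bond to be the more reluctant and the longer of the pair at the saddle point. The forecaster judged O2 a small terminus that would attack the accessible terminal carbon C1. An oxygen-carbon contact clearly tighter than the carbon-carbon one should result.

For the height of the climb, the forecaster thought of the alkyne as a stiff partner whose linear triple bond would have to bend. It reasoned that the cyano group should lower the barrier relative to an unactivated alkyne. The forecaster argued that organising two partners would add an entropic cost. From these items the forecaster inferred a value for the barrier. The forecaster pictured both forming bonds as still long against their product lengths and the triple bond as only partly bent. It concluded that the transition state should be central.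

Now to the calculation. Energies are given in free energy (low modes after Grimme, 1 atm) at ωB97M-V/def2-TZVP//B3LYP-D3(BJ)/def2-SVP in the gas phase, unless something else is named, and a barrier is counted from the complex of the two partners. Its saddle point has a single imaginary frequency of 471i cm-1, and the path has a single stage.

Take the height of the climb to begin with. The barrier in free energy (low modes after Grimme, 1 atm) above the complex of the two partners in the gas phase, always with the saddle point and the minima on both sides as optimised at B3LYP-D3(BJ)/def2-SVP, comes to 22.1 kcal/mol at B3LYP-D3(BJ)/def2-SVP, 20.7 kcal/mol at PBE0-D3(BJ)/def2-SVP, 28.5 kcal/mol at ωB97X-D/6-311+G(d,p), 32.9 kcal/mol at ωB97X-D/def2-TZVP and 31.0 kcal/mol at ωB97M-V/def2-TZVP. The blind forecast of 24.0 kcal/mol for the barrier in free energy (low modes after Grimme, 1 atm) above the complex of the two partners at ωB97M-V/def2-TZVP//B3LYP-D3(BJ)/def2-SVP in the gas phase came out 7.0 kcal/mol too low. The whole step carries a reaction energy of -34.2 kcal/mol in free energy (low modes after Grimme, 1 atm) between the minima at the two ends of the path at ωB97M-V/def2-TZVP//B3LYP-D3(BJ)/def2-SVP in the gas phase.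

Next comes the geometry of the saddle point, one bond at a time. The optimised structure has C4-C6 at 2.52 Å at the transition state. The forecast of 2.35 Å for C4-C6 came out 0.17 Å too short. For comparison, the product holds C4-C6 at 1.53 Å at the product end of the path. The bond to oxygen comes next, with O2-C1 at 1.87 Å at the transition state. The forecast of 2.05 Å for O2-C1 came out 0.18 Å too long. The same comparison gives O2-C1 at 1.35 Å at the product end of the path.

Bond orders offer a second view of the same structure. For these numbers and for the charges, charges are IAO charges and bond orders are Wiberg bond orders in the IAO basis, at B3LYP-D3(BJ)/def2-SVP. The bond order of C4-C6 at the transition state, 0.23, is smaller than that of O2-C1, 0.45. The three bonds already present in the partners show C4-S7 with a bond order of 1.34 at the transition state, C6-C1 with a bond order of 2.37 and S7-O2 with a bond order of 1.08.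

What about the orbitals and the charge between the partners? The gap from the HOMO of partner A to the LUMO of partner B at B3LYP-D3(BJ)/def2-SVP, 4.5 eV, is smaller than the gap from the HOMO of partner B to the LUMO of partner A at B3LYP-D3(BJ)/def2-SVP, 5.4 eV. On the charges, partner A has given up 0.08 e of charge at the transition state, and partner B has taken up 0.08 e of charge at the transition state. O2 carries -0.80 e on O2 at the reactant end of the path, next to -0.64 e on O2 at the transition state.

The imaginary mode has its own say. Of the stretching of the two forming bonds in the imaginary mode, C4-C6 makes up 30%, and of the stretching of the two forming bonds in the imaginary mode, O2-C1 makes up 70%.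

How far have the two new bonds come at that point? C4-C6 has made 24% of its change in bond order at the transition state, and O2-C1 has made 40% of its change in bond order. The two forming bonds have made 32% of their change in bond order on average, alongside a synchronicity of 0.74 at the transition state. The blind forecast that the transition state would be central does not hold: the saddle point is early.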